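`c1ccc([C@@H:1]2[CH:9]=[CH:3][O:7]2)nc1`

C1 carries a pyridine ring, joined through the carbon next to the ring nitrogen, along with one hydrogen, and it is also bonded to O7 and C9. C9 and C3 each bear one hydrogen and no other group. O7 bears no group at all: it links C3 to C1. The reaction as drawn is `c1ccc([C@@H:1]2[CH:9]=[CH:3][O:7]2)nc1>>c1ccc(/[CH:1]=[CH:9]\[CH:3]=[O:7])nc1`.

What kind of ring stands on the left? It is a four-membered ring of one oxygen and three carbons. C3-C9 is the double bond inside it. At one end, then, O7 is attached to a carbon of that double bond, and at the other end to C1, a carbon with four neighbours.

Which bonds change across the arrow? On the right the ring is gone, and an open chain runs from the pyridine ring through C1, C9 and C3 to O7. O7-C1 breaks, and that is the one bond lost; no bond forms between atoms that were apart. C3-C9 drops to a single bond. C9-C1 rises to a double bond. O7-C3 rises to a double bond, and C3 is now an aldehyde carbon.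

What becomes of the rest? C1, C9 and C3 each keep their one hydrogen, so no hydrogen changes its atom. C1 is a stereocentre on the left and a doubly bonded carbon on the right, so that centre is lost. As drawn, the pyridine ring and C3 stand on the same side of the double bond C9-C1. None of the pyridine atoms bears a label.

How high is the barrier to this opening?

No structure was relaxed in a solvent: each number there rests on single points at the gas-phase geometries and is set against the gas phase; energies are electronic, at B3LYP-D3(BJ)/def2-SVP, the barrier counted from the minimum at the reactant end of the path; 0.5 kcal/mol or less counts as about the same. For this ring opening the calculation finds a barrier of 24.6 kcal/mol in the gas phase. In acetonitrile the conductor-like model lowers the barrier by 1.2 kcal/mol and SMD lowers it by 1.0 kcal/mol. In toluene the conductor-like model lowers the barrier by 0.6 kcal/mol and SMD lowers it by 0.4 kcal/mol: the second counts as about the same as in the gas phase. Acetonitrile leaves the barrier 0.6 kcal/mol below where toluene leaves it, both in the conductor-like model.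

By charge is meant the IAO charge. The labelled atoms are C1, C9, C3 and O7: O7-C1 breaks, O7-C3 and C9-C1 rise to double bonds, and C3-C9 drops to a single bond. At the transition state the labelled atoms bear 0.14 e more charge, signs aside, than at the reactant end of the path. In every 100 steps computed alike whose labelled atoms bear over 0.10 e more charge, signs aside, at the transition state, acetonitrile in the conductor-like model lowers the barrier in 64, raises it in 16 and leaves it about the same in 20: this step belongs to the 64 with the lower barrier; in SMD acetonitrile lowers this step's barrier.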